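Let us put on the board what the forecaster could see, and what not. It had the two drawn molecules, the list of bonds that change, the level and the medium. It had no number from the calculation.

For the names, partner A is `C[N-:6][N+:8]#[C:9]C(C)(C)C`, which bears N6, N8 and C9, and partner B is `[CH:1]#[C:5]Cl`, which bears C1 and C5. In the drawn structures C9 bears the tert-butyl group and N6 bears a methyl group. On the alkyne, C5 bears the chlorine and C1 bears only a hydrogen. The ring closes through two new bonds: C9-C5 forms and N6-C1 forms. The product `Cn1cc(Cl)c(C(C)(C)C)n1` is a five-membered ring.

Now the forecast. The forecaster reasoned that the tert-butyl group and the chlorine meet at one contact, so that this contact should be the longer of the two. The forecaster judged the hydrogen-bearing end of the alkyne to be the more open site for the terminal nitrogen of the dipole, and it expected that distance to be clearly the shorter one. The forecaster assumed a reactive dipole and a strong driving force. From that it expected a transition state on the early side, where both new bonds would still be long. For the barrier the forecaster thought that the chlorine should help by way of the empty orbital of the alkyne. It expected the meeting of the two large groups to add something back.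

We turn to the optimised saddle point, and we begin with geometry. It has a single imaginary frequency of 334i cm-1, and the path has a single stage. For the carbon-carbon contact we find C9-C5 at 2.42 Å at the transition state. The forecast of 2.35 Å for C9-C5 came out 0.07 Å too short, which counts as a hit. The other contact comes next on the board, and here the structure has N6-C1 at 2.41 Å. On this distance, the forecast of 2.20 Å for N6-C1 came out 0.21 Å too short.

How far along are the bonds at this point? A word on definitions before we go on: the bond orders are of Wiberg's kind, in the IAO basis and the charges are IAO charges, at B3LYP-D3(BJ)/def2-SVP. By that count, the bond order of C9-C5 at the transition state, 0.20, and that of N6-C1, 0.19, are about the same. Set against the whole change up to the product, the two forming bonds have made 14% of their change in bond order on average at the transition state. The calculation also assigns a synchronicity of 0.94 at the transition state. As to where the saddle point lies on the path, the blind forecast that the transition state would be early holds: the transition state is early.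

We also ask which way the electrons go. The frontier orbitals say that the gap from the HOMO of partner B to the LUMO of partner A at B3LYP-D3(BJ)/def2-SVP, 7.2 eV, is larger than the gap from the HOMO of partner A to the LUMO of partner B at B3LYP-D3(BJ)/def2-SVP, 6.6 eV. In the charges, partner A has given up 0.11 e of charge at the transition state.

What is left is the energy, and we need a convention for it: the level is ωB97M-V/def2-TZVP//B3LYP-D3(BJ)/def2-SVP in the gas phase and the energies are given in free energy (harmonic, 1 M), unless something else is named; a barrier is counted from the complex of the two partners. We look at what bending the partners costs, counted from the separated molecules: the 7.6 kcal/mol of electronic energy to distort partner A, the 8.3 kcal/mol of electronic energy to distort partner B and the electronic interaction energy of -13.3 kcal/mol between them add up to the barrier of 2.6 kcal/mol in electronic energy above the separated molecules at B3LYP-D3(BJ)/def2-SVP in the gas phase. At the product end we find a reaction energy of -103.8 kcal/mol in free energy (harmonic, 1 M) between the minima at the two ends of the path at ωB97M-V/def2-TZVP//B3LYP-D3(BJ)/def2-SVP in the gas phase. For the height of the saddle point itself the calculation gives a barrier of 15.3 kcal/mol in free energy (harmonic, 1 M) above the complex of the two partners at ωB97M-V/def2-TZVP//B3LYP-D3(BJ)/def2-SVP in the gas phase. The blind forecast of 19.0 kcal/mol for the barrier in free energy (harmonic, 1 M) above the complex of the two partners at ωB97M-V/def2-TZVP//B3LYP-D3(BJ)/def2-SVP in the gas phase came out 3.7 kcal/mol too high.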